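Start with what the drawing can vouch for: `COC(=O)[C:3]1=[CH:5][C@H:11]2[O:2][C:4](=O)[C@@H:10]1[C:8](C)=[C:9]2C>>COC(=O)[c:3]1[cH:5][cH:11][c:9](C)[c:8](C)[cH:10]1.O=[C:4]=[O:2]`. C4 carries a carbonyl oxygen and is bonded to O2 and C10. C10 has C3 as a neighbour, which bears the methyl ester group, and C8, which bears a methyl group. C11, the other end of the bridge, is bonded to O2, to C5, which bears a hydrogen, and to C9, which bears a methyl group. Two bonds must break, C10-C4 and C11-O2, and O2 and C4 leave with the carbonyl oxygen as carbon dioxide. The carbon ring C3, C5, C11, C9, C8, C10 stays behind, carrying the ester group and the two methyl groups.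

As drawn, from left to right, this step is a retro-Diels-Alder loss of carbon dioxide from the bicyclic adduct of a 2-pyrone and an alkyne.

What the drawing cannot vouch for is the height of the barrier. How high is the saddle point over the reactant, and how far does that number move when the level changes and the geometries stay? Before any height is quoted, which kind of energy, which zero, which level and which medium are meant? Throughout, energies are given in electronic energy at ωB97M-V/def2-TZVP//B3LYP-D3(BJ)/def2-SVP in the gas phase, unless something else is named, and a barrier is counted from the reactant at its lowest located minimum. The step has a 21.2 kcal/mol barrier in electronic energy above the reactant at its lowest located minimum at ωB97M-V/def2-TZVP//B3LYP-D3(BJ)/def2-SVP in the gas phase.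

Is that figure tied to its level? Side by side, the barrier in electronic energy above the reactant at its lowest located minimum in the gas phase, always with the saddle point and the minima on both sides as optimised at B3LYP-D3(BJ)/def2-SVP, comes to 16.1 kcal/mol at B3LYP-D3(BJ)/def2-SVP, 14.4 kcal/mol at B3LYP-D3(BJ)/def2-TZVP, 19.7 kcal/mol at ωB97X-D/6-311+G(d,p) and 21.2 kcal/mol at ωB97M-V/def2-TZVP. Each move has to be read against the level that optimised the structures. For the level that shares its functional with the geometries, set against B3LYP-D3(BJ)/def2-SVP, B3LYP-D3(BJ)/def2-TZVP//B3LYP-D3(BJ)/def2-SVP lowers the barrier, counted from the reactant at its lowest located minimum, by 1.7 kcal/mol, both in electronic energy in the gas phase. For the level with a different functional, set against B3LYP-D3(BJ)/def2-SVP, ωB97X-D/6-311+G(d,p)//B3LYP-D3(BJ)/def2-SVP raises the barrier, counted from the reactant at its lowest located minimum, by 3.6 kcal/mol, both in electronic energy in the gas phase.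

Where does the path end? The path shows a reaction energy in electronic energy between the minima at the two ends of the path at B3LYP-D3(BJ)/def2-SVP in the gas phase that comes to -51.0 kcal/mol. It also shows a reaction energy in electronic energy between the minima at the two ends of the path at ωB97M-V/def2-TZVP//B3LYP-D3(BJ)/def2-SVP in the gas phase that comes to -46.0 kcal/mol.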